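`CC(=O)[N-:8][N+:9](C)=[CH2:1].c1coc([C:4]#[CH:7])c1`

Two bonds have to be made in this step, C1-C7 and N8-C4, and the reaction as drawn is `CC(=O)[N-:8][N+:9](C)=[CH2:1].c1coc([C:4]#[CH:7])c1>>CC(=O)[N:8]1[N:9](C)[CH2:1][CH:7]=[C:4]1c1ccco1`. Each of the two joins one partner to the other. The step drawn here, read from left to right, is a 1,3-dipolar cycloaddition of an azomethine imine to an alkyne. In `[CH2:1]=[N+:9](C)[N-:8]C(C)=O`, N8 carries the negative formal charge and an acetyl group, while N9 carries the positive formal charge, a methyl group and the double bond to the methylene carbon C1. In `[CH:7]#[C:4]c1ccco1`, the triple bond C7-C4 ends at the terminal carbon C7, and C4 bears the furan ring. C1 thus has to bond to C7, and N8 to C4. As drawn, C1-N9 drops to a single bond. C7-C4 is a triple bond on the left of the arrow and a double bond on the right. The new ring in `CC(=O)[N:8]1[C:4](c2ccco2)=[CH:7][CH2:1][N:9]1C` has five members. Its atoms run N8, N9, C1, C7, C4, with the furan ring still on C4 and the acetyl group still on N8.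

The structures leave open where along the path the transition state stands, how high it lies, and in what order the two new bonds are made. Two conventions come in here. In what follows, bond orders are Wiberg bond orders in the IAO basis. Likewise, energies are given in electronic energy at B3LYP-D3(BJ)/def2-SVP in the gas phase and a barrier is counted from the complex of the two partners, unless something else is named. Along the path the bonds change in one stage.

Where does the transition state lie? 25% of the stretch of the path in which the bonds change lies before the transition state. Counted by the bonds themselves, at the transition state the two forming bonds stand, on average, at 23% of their change in bond order; under 40% counts as early and over 60% as late, so it is early; the per cent of the stretch measures something else, the place on the way. Which of the two new bonds has come further there? At the transition state, C1-C7 is further along than N8-C4. What is the height of that saddle point on the way from the complex? The calculation finds a 9.6 kcal/mol barrier in electronic energy above the complex of the two partners at B3LYP-D3(BJ)/def2-SVP in the gas phase. A second level of theory gives a 13.1 kcal/mol barrier in electronic energy above the complex of the two partners at ωB97M-V/def2-TZVP//B3LYP-D3(BJ)/def2-SVP in the gas phase.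

Do the two new bonds change together, or one after the other? Along the path N8-C4 lags behind C1-C7. C1-C7 is half changed at 34% of the stretch of the path in which the bonds change. Now take the pairs C1, C7 and N8, C4 at a point beyond the transition state. 51% of the way along the stretch of the path in which the bonds change, the electronic energy at B3LYP-D3(BJ)/def2-SVP in the gas phase lies 2.2 kcal/mol below the complex of the two partners; C1-C7 measures 1.65 Å (bond order 0.84), N8-C4 measures 2.37 Å (0.33). N8-C4 is half changed at 68% of the stretch of the path in which the bonds change. The atoms to watch from here are N8 and C4, where the ring closes. 99% of the way along the stretch of the path in which the bonds change, the electronic energy at B3LYP-D3(BJ)/def2-SVP in the gas phase lies 41.3 kcal/mol below the complex of the two partners; C1-C7 measures 1.52 Å (bond order 1.00), N8-C4 measures 1.54 Å (0.96). The point at 99% of that stretch is not the path's end: its energy stands 14.4 kcal/mol above the minimum at the product end of the path. The step has a reaction energy that comes to -55.7 kcal/mol in electronic energy between the minima at the two ends of the path at B3LYP-D3(BJ)/def2-SVP in the gas phase.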